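`CCO[C:2]1=[C:5](OC)[C@H:8]2CC[C@@H:1]1[C:7]2=[O:3]`

C8-C7 and C1-C7 are the two bonds that have to break in `CCO[C:2]1=[C:5](OC)[C@H:8]2CC[C@@H:1]1[C:7]2=[O:3]>>CCO[C:2]1=[CH:1]CC[CH:8]=[C:5]1OC.[C-:7]#[O+:3]`. No bond forms as drawn, and the remaining changes are changes of order. C8-C5 rises to a double bond, C2-C1 rises to a double bond, C5-C2 drops to a single bond, and C7-O3 rises to the triple bond of carbon monoxide.

What does the starting material look like? It is a bicyclic ketone. C7 bears O3 and forms a one-carbon bridge between C1 and C8, the two bridgehead carbons, each of which carries one hydrogen. A two-carbon methylene bridge joins C1 and C8 on one side. On the other side, C1 is bonded to C2 and C8 to C5, and C2 and C5 hold the molecule's one carbon-carbon double bond. C2 bears the ethoxy group and C5 the methoxy group.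

What is left once the carbonyl bridge has gone? Six ring atoms remain: C1, C2, C5, C8 and the two methylene carbons. They form a closed ring in the starting material as well, so the ring needs no new bond. Breaking C1-C7 leaves C1 one bond lacking, and breaking C8-C7 leaves C8 one bond lacking. The drawn product supplies these as double bonds at C2-C1 and C8-C5, with a single bond at C5-C2 between them.

Where do the groups end up? The ethoxy group stays on C2 and the methoxy group stays on C5, the two inner carbons of the diene. As drawn, carbon monoxide carries a formal negative charge on C7 and a formal positive charge on O3. One molecule gives two.

How high does the path run between the bicyclic ketone and these two products?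

No structure was relaxed in a solvent: each number there rests on single points at the gas-phase geometries and is set against the gas phase; energies are electronic, at B3LYP-D3(BJ)/def2-SVP, the barrier counted from the minimum at the reactant end of the path; 0.5 kcal/mol or less counts as about the same. The calculation finds a barrier of 32.1 kcal/mol in the gas phase for the expulsion of C7 and O3 from the bicyclic ketone.

The conductor-like model raises the barrier by 1.5 kcal/mol in acetonitrile and raises it by 0.9 kcal/mol in toluene. SMD raises the barrier by 2.5 kcal/mol in acetonitrile and raises it by 2.0 kcal/mol in toluene. The two continuum models part most for toluene: SMD gives a barrier 1.1 kcal/mol higher than the conductor-like model.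

The charges are IAO charges. The labelled atoms are the ring carbons C1, C2, C5 and C8 and the carbonyl pair C7 and O3, and the bonds that change at them are C8-C7, C1-C7, C8-C5, C2-C1, C7-O3 and C5-C2. The labelled atoms bear 0.27 e less charge, whatever its sign, at the transition state than at the reactant end of the path. Of every 100 steps computed alike whose labelled atoms bear over 0.10 e less charge, signs aside, at the transition state, acetonitrile in the conductor-like model lowers the barrier in 31, leaves it about the same in 36 and raises it in 33: this step is one of the 33 with the higher barrier; in SMD acetonitrile raises this step's barrier.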